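`N/[C:5](O)=[C:3](\N)[CH:7]=[O:1]`

The bonds that change lie in a ring of four atoms: O1, C7, C3 and C5. In the reactant `N/[C:5](O)=[C:3](\N)[CH:7]=[O:1]` three of the four links are already there. O1 is doubly bonded to C7, the carbon of the aldehyde group. C7 is singly bonded to C3, which bears an amino group. C3 is doubly bonded to C5, which bears an amino group and a hydroxyl group. The missing link is the one between the two ends of this chain.

In the product `N[C:5]1(O)[O:1][CH:7]=[C:3]1N` that link exists. C5-O1 forms, and a four-membered ring closes. The other three links change their drawn order. C5-C3 drops to a single bond. C3-C7 rises to a double bond. C7-O1 drops to a single bond. C5 ends with four single bonds, to its amino group, its hydroxyl group, C3 and O1.

Three questions are open. How large is the distance between C5 and O1 along the way, and how much bond is there between them? Do the four bonds change in one go or in separate phases? Where on the path does the transition state lie, and how high is it?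

Two conventions are needed for what comes next. For the bonds, by bond order is meant the Wiberg bond order in the IAO basis. For the energies, barriers are counted from the minimum at the reactant end of the path; unless something else is named they are given in electronic energy, in the gas phase, at B3LYP-D3(BJ)/def2-SVP.

The place to look at the start of the stretch is the gap between the aldehyde oxygen and the carbon that carries the hydroxyl group. The calculation gives a clear reading there: at 2% of the stretch of the path in which the bonds change the electronic energy at B3LYP-D3(BJ)/def2-SVP in the gas phase is 47.9 kcal/mol above the minimum at the reactant end of the path, with C5-O1 at 2.37 Å (bond order 0.09).

What is the shape of the path from here on? As the calculation has it, along the path the bonds change in one stage.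

The new bond is the only one that is made from nothing, and its progress marks the path. Where has it covered the middle of its way? In the calculation, C5-O1 reaches half of its change at 56% of the stretch of the path in which the bonds change.

Where is the top of the path? The calculation finds that the transition state comes at 60% of that stretch. In terms of the bonds, judged by how far the bond changes have come, the transition state is central.

The same gap between the ring's two closing atoms is what to look at on the top. The calculation finds that at 60% of the stretch of the path in which the bonds change the electronic energy at B3LYP-D3(BJ)/def2-SVP in the gas phase is 53.9 kcal/mol above the minimum at the reactant end of the path, with C5-O1 at 1.86 Å (bond order 0.46).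

What remains is the height of the step. For the ring closure the calculation gives a 53.9 kcal/mol barrier in electronic energy above the minimum at the reactant end of the path at B3LYP-D3(BJ)/def2-SVP in the gas phase. On the same geometries the calculation also gives a 47.7 kcal/mol barrier in electronic energy above the minimum at the reactant end of the path at ωB97M-V/def2-TZVP//B3LYP-D3(BJ)/def2-SVP in the gas phase.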